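Notes to self on the step `C[C:6](=O)[NH:3][CH2:4][C:8](N)=O>>[NH:3]=[CH2:4].C[C:6](=O)[C:8](N)=O`.

The forecaster's first thought was that the unit N3-C4 should come out as a small imine while the carbamoyl carbon C8 is handed over to the acetyl carbon C6. Reading the drawn structures myself: in the reactant `C[C:6](=O)[NH:3][CH2:4][C:8](N)=O`, C6 is bonded to N3, N3 to C4 and C4 to C8. In the products `[NH:3]=[CH2:4]` and `C[C:6](=O)[C:8](N)=O`, C8 sits on C6, and N3 and C4 share a double bond. So C8-C6 forms, C4-C8 breaks and N3-C6 breaks. The four reacting atoms make a ring of four atoms at the transition state.

On the barrier, the forecaster reasoned that two strong sigma bonds are given up and that only one sigma bond and one pi bond come back. It reasoned that a four-centre swap of sigma bonds has poor orbital overlap and nothing good to stabilise it. The forecaster thought that the migrating carbamoyl group might take on some acyl-anion or radical-like character, and that the acetyl carbon might act as an acylium-like acceptor. Such help was expected to count for little, so a very high barrier was expected.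

On geometry, the forecaster argued that the cost of making these products should push the transition state toward them. C4-C8 was expected to be heavily stretched against its reactant value. C8-C6 was expected to be partly formed in the tight ring, since it would have to close from a wide reactant separation. From a breaking bond thought to be well advanced and a forming bond thought to be more than half closed, the forecaster judged the transition state to be late.

The RGD1 data set reports no path followed from this saddle point at a DFT level; it assigned the saddle point to this reaction with a trained classifier. The saddle point and the energies are the set's: electronic energies at B3LYP-D3/TZVP in the gas phase, each side as the set optimised it, each molecule on its own. Ours, at B3LYP-D3(BJ)/def2-SVP on the set's geometries, are the bond orders (Wiberg, IAO basis) and the IAO charges.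

Geometry of the ring comes before any energy. For the new carbon-carbon contact, the optimised saddle point has C8-C6 at 2.03 Å at the transition state. The forecast of 2.00 Å for C8-C6 is 0.03 Å shorter than the calculated value and counts as a hit. The bond that hands over the carbamoyl group appears as C4-C8 at 2.29 Å. On this stretched bond: the forecast of 2.30 Å for C4-C8 is 0.01 Å longer than the calculated value and counts as a hit. The third side of the ring, the old amide link, is found with N3-C6 at 1.61 Å, and it carries a bond order of 0.71 for N3-C6. The imine side shows a bond order of 1.43 for C4-N3.

Now the energies. In the calculation the step has a reaction energy that comes to 37.9 kcal/mol. For the way back I note a 53.6 kcal/mol reverse barrier above the separate products. The forward climb comes out as a 91.4 kcal/mol barrier above the reactant. For the height of that climb, the blind forecast of 95.0 kcal/mol for the barrier lies 3.6 kcal/mol over the calculated value.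

What remains is how far each bond has changed at the saddle point, in shares of bond order. For the forming bond, C8-C6 has made 45% of its change in bond order at the transition state. For the two breaking bonds, C4-C8 has made 75% of its change in bond order, and N3-C6 has made 41% of its change in bond order. On average the three forming and breaking bonds stand at 53% of their change in bond order. As to where the saddle point stands between the two sides, the blind forecast that the transition state would be late does not hold: the transition state is central.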